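The question: how high is the barrier of the step `C[O:2][C@@H:9](C)/[C:1](N)=[CH:6]/C>>C[O:2][C@H:6](C)/[C:1](N)=[CH:9]/C`, how long are its two changing carbon-oxygen bonds at the transition state, and where does that transition state stand along the path?

The forecaster could see the two structures, the bonds that change, the level, the medium and the question, and it could see no calculated number. The drawing shows this much. In the reactant O2 carries a methyl group and is bonded to C9, and C9 bears a methyl group and is joined to C1. C1 bears the amino group and is double-bonded to C6, which bears the other carbon-bound methyl group. In the product O2 is bonded to C6, and the double bond lies between C1 and C9. C6-O2 forms, C9-O2 breaks, C1-C6 drops to a single bond and C9-C1 rises to a double bond.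

The forecaster reasoned that the step was a degenerate shift of the methoxy group between the two ends of an allyl-type framework. It reasoned that the two halves of the path should be mirror images. The saddle point should then sit at the midpoint, with equal carbon-oxygen distances. The forecaster concluded that the transition state should be central. The forecaster pictured a tight contact between a methoxide-like fragment and an allyl cation-like fragment. The forecaster argued that the lone pair of the amino group on C1 should feed into that fragment and make the crossing tolerable, but this premise is mistaken: C1 is the middle carbon, where an allyl cation's lowest empty orbital has a node and cannot accept the lone pair. The forecaster added that the methyl groups on C6 and C9 should help the cationic ends. The forecaster judged that breaking a carbon-oxygen bond in this way should be costly, and that the bridging oxygen could not bond well to both ends at once. It expected the barrier to stay under that of an unassisted heterolysis. It expected both partial bonds to be stretched beyond a normal carbon-oxygen single bond.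

Now to the calculation. What follows is electronic energy at ωB97M-V/def2-TZVP on geometries from B3LYP-D3(BJ)/def2-SVP in the gas phase wherever nothing else is named, with each barrier counted from the minimum at the reactant end of the path. For the step as a whole the calculation reaches a reaction energy in electronic energy between the minima at the two ends of the path at ωB97M-V/def2-TZVP//B3LYP-D3(BJ)/def2-SVP in the gas phase that comes to 0.0 kcal/mol. The saddle point has a single imaginary frequency of 230i cm-1, and the path has a single stage. The reacting atoms O2, C6, C1 and C9 form a ring of four atoms at the transition state.

As for the height of the climb, keeping the structures of the saddle point and of the minima on both sides as B3LYP-D3(BJ)/def2-SVP gave them, the barrier in electronic energy above the minimum at the reactant end of the path in the gas phase is 66.2 kcal/mol at B3LYP-D3(BJ)/def2-SVP, 75.3 kcal/mol at M06-2X/def2-TZVP and 70.9 kcal/mol at ωB97M-V/def2-TZVP. The blind forecast of 36.0 kcal/mol for the barrier in electronic energy above the minimum at the reactant end of the path at ωB97M-V/def2-TZVP//B3LYP-D3(BJ)/def2-SVP in the gas phase lies 34.9 kcal/mol under the calculated value.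

The bond that breaks comes next: the optimised structures have C9-O2 measuring 1.43 Å at the reactant end of the path and C9-O2 measuring 2.27 Å at the transition state. The forecast of 2.15 Å for C9-O2 is 0.12 Å shorter than the calculated value and counts as a hit. For the bond that forms, the computed path has C6-O2 measuring 1.43 Å at the product end of the path and C6-O2 measuring 2.27 Å at the transition state. The forecast of 2.15 Å for C6-O2 is 0.12 Å shorter than the calculated value and counts as a hit. C6-O2 at the transition state, 2.27 Å, and C9-O2, 2.27 Å, are about the same.

The charges are IAO charges and the bond orders are of Wiberg's kind, in the IAO basis, at B3LYP-D3(BJ)/def2-SVP. The two carbon-oxygen bonds show a bond order of 0.34 for C6-O2 at the transition state and a bond order of 0.34 for C9-O2. The two carbon-carbon bonds show a bond order of 1.39 for C1-C6 and a bond order of 1.39 for C9-C1. The charges run from a charge of -0.24 e on C6 at the reactant end of the path to a charge of -0.02 e on C6 at the transition state, from a charge of 0.10 e on C9 at the reactant end of the path to a charge of -0.02 e on C9 at the transition state, and from a charge of -0.40 e on O2 at the reactant end of the path to a charge of -0.57 e on O2 at the transition state.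

How far have the bonds come? C6-O2 has made 35% of its change in bond order, and C9-O2 has made 65% of its change in bond order. C9-O2 is further along than C6-O2 at the transition state. On average the two forming and breaking bonds stand at 50% of their change in bond order at the transition state. The blind forecast that the transition state would be central holds: the saddle point is central.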